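Which groups sit at the reacting atoms? The reaction as drawn is `C[CH:3]=[CH2:6].N[CH:4](N)[NH2:1]>>N[C:4](N)=[NH:1].C[CH2:3][CH3:6]`. Two amino groups sit on C4 next to N1, and a methyl group sits on C3.

This step is classed by the bonds that change in it: two carbon-hydrogen bonds form, a carbon-hydrogen bond breaks, a hydrogen-nitrogen bond breaks, a carbon-nitrogen single bond becomes a double bond and a carbon-carbon double bond becomes a single bond; the other members are steps that start from two molecules, taken from a public data set and computed anew, that share this pattern. Membership goes by the changing bonds and by which of them share an atom, not by what else the molecules bear; the largest member has 10 non-hydrogen atoms.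

What are the two molecules? The alkene is propene, with one hydrogen on C3 and two on C6 at its methylene end. The partner is triaminomethane, with H4 as the single hydrogen on C4. N1 is its third amino nitrogen, carrying H1 and a second hydrogen.

Which bonds change between these atoms? H4-C4 breaks and C3-H4 forms, so H4 passes from C4 to C3. H1-N1 breaks and C6-H1 forms, so H1 passes from N1 to C6. C3-C6 drops to a single bond, and C4-N1 rises to a double bond. At the saddle point the reacting atoms C3, H4, C4, N1, H1 and C6 form a ring of six atoms.

What is new in the products? One product is guanidine, with three nitrogens on C4 and one hydrogen on N1. The other is propane, with two hydrogens on C3 and three on C6.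

Gas phase, electronic energies, barriers from the separated molecules; the geometries come from B3LYP-D3(BJ)/def2-SVP. Between M06-2X/def2-TZVP and ωB97M-V/def2-TZVP this step's barrier moves by +0.8 kcal/mol: from 44.4 kcal/mol to 45.2 kcal/mol. Over 62 steps of the class, computed alike, that change has a median of +0.6 kcal/mol; its middle eight tenths run from -0.1 kcal/mol to +1.1 kcal/mol: this step lies inside that span. The allowance, 0.7 kcal/mol, is larger than the class's median move, +0.6 kcal/mol: on a next step of this class computed alike expect the barrier at ωB97M-V/def2-TZVP within 0.7 kcal/mol of the barrier at M06-2X/def2-TZVP with the median added, as in eight of ten or more of these steps; on a single step the median may bring the sum nearer or take it further off. With nothing added this step's barriers at M06-2X/def2-TZVP and at ωB97M-V/def2-TZVP lie 0.8 kcal/mol apart; the class's median added gives a sum of 45.0 kcal/mol, 0.2 kcal/mol away: within the allowance. The 62 steps counted include this step.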